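At the reactant end of the path stands `C/[CH:6]=[CH:5]/[CH2:1][S@@:3](C)=[O:4]`. Sulfur S3 carries a methyl group, the oxygen O4 and the methylene carbon C1. From C1 the chain runs on to C5, which is drawn with a double bond to C6, and C6 bears the terminal methyl group.

At the other end of the path stands `C[C@@H:6]([CH:5]=[CH2:1])[O:4][S:3]C`. Here O4 is bonded to C6, C1 is a terminal methylene carbon with a double bond to C5, and S3 keeps its methyl group and O4 as its only neighbours. Reading one drawing against the other gives the list of changes. C6-O4 forms. C1-S3 breaks. C5-C1 rises to a double bond, and C6-C5 and S3-O4 each drop to a single bond. The whole change reads `C/[CH:6]=[CH:5]/[CH2:1][S@@:3](C)=[O:4]>>C[C@@H:6]([CH:5]=[CH2:1])[O:4][S:3]C`.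

The atoms that take part are C1, S3, O4, C6 and C5. Joined through the new bond and the old one, they make a ring of five atoms at the transition state.

Four things are open. Where do O4 and C6 stand at the start of the stretch in which the bonds change, and what does that point cost? Where on that stretch does the transition state lie? Do the bonds change in one stage or in several? How high is the barrier?

Two conventions come in at this point. For the bonds, charges are IAO charges and bond orders are Wiberg bond orders in the IAO basis. For the energies, what follows is electronic energy at B3LYP-D3(BJ)/def2-SVP in the gas phase wherever nothing else is named, with each barrier counted from the minimum at the reactant end of the path.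

The first thing to look at is the gap between O4 and C6, together with the link from C1 to S3. The calculation gives that at 2% of the stretch of the path in which the bonds change the electronic energy at B3LYP-D3(BJ)/def2-SVP in the gas phase is 3.3 kcal/mol above the minimum at the reactant end of the path, with C6-O4 at 2.61 Å (bond order 0.06), C1-S3 at 1.96 Å (0.74).

Next comes the middle of the stretch, with the same two contacts to look at, the one that has to close and the one that has to open. There, by the calculation, at 50% of that stretch the energy is 11.4 kcal/mol, with C6-O4 at 2.12 Å (bond order 0.31), C1-S3 at 2.45 Å (0.38).

Where is the top of the path? The calculation finds that the transition state lies at 53% of the stretch of the path in which the bonds change. In addition, judged by how far the bond changes have come, the transition state is central.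

Which of the two bonds has come further at that top? By the computed bond orders, C1-S3 is further along than C6-O4 at the transition state.

Is there any pause along the way, a second stage in which some of the changes are made up? According to the calculation, along the path the bonds change in one stage.

What remains is the height of the climb. For the path itself the calculation gives a barrier of 11.4 kcal/mol in electronic energy above the minimum at the reactant end of the path at B3LYP-D3(BJ)/def2-SVP in the gas phase. On the same geometries, the second level of theory gives a barrier of 23.8 kcal/mol in electronic energy above the minimum at the reactant end of the path at ωB97M-V/def2-TZVP//B3LYP-D3(BJ)/def2-SVP in the gas phase.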